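Look at the drawings first, and you will find one difference. The fluoro diene `[CH2:2]=[CH:9][C:8](=[CH2:1])F` and the methyl diene `[CH2:2]=[CH:9][C:8](=[CH2:1])C` meet the same partner, `[CH2:4]=[C:7]1CC(=O)OC1=O`, and the change is the group on C8. Where does C8 sit relative to the reacting atoms? It is an inner carbon of the diene, bonded to the end carbon C1 and to C9, and C9 carries the other end carbon, C2. On the partner, C7 is the ring carbon that bears a carbonyl, and C4 is its methylene end. Two bonds form, C1-C7 and C2-C4, and the reacting atoms make a ring of six atoms. In the same step C8-C1, C2-C9 and C4-C7 each drop to a single bond, and C9-C8 rises to a double bond. C8 gains no new bond to the partner. You have the group, then, on a carbon next to C1, an atom that does gain one.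

What would you expect from this alone? The forecaster reasoned that the barrier would depend on how readily the diene gives electron density to the partner. It thought the methyl group would be a mild donor that puts extra density on C1 and C2. It judged that fluorine would pull through its bonds about as much as it gives through its lone pairs. The forecaster concluded that the fluoro diene would be the weaker giver. The forecaster expected the methyl member to have the lower barrier, and it guessed a size for the gap.

Unless something else is named, an energy here is an electronic energy at ωB97M-V/def2-TZVP on geometries from B3LYP-D3(BJ)/def2-SVP in the gas phase, and a barrier is counted from the separated molecules. The blind forecast that the methyl member would have the lower barrier holds: the barrier in electronic energy above the separated molecules at ωB97M-V/def2-TZVP//B3LYP-D3(BJ)/def2-SVP in the gas phase for the fluoro member, 17.9 kcal/mol, is higher than that for the methyl member, 16.8 kcal/mol. On the size of the gap, the blind forecast of 1.5 kcal/mol for the gap by which the methyl member would lie below the other, both barriers taken in electronic energy above the separated molecules at ωB97M-V/def2-TZVP//B3LYP-D3(BJ)/def2-SVP in the gas phase, came out 0.4 kcal/mol too large, which counts as a hit. In the calculation, the barrier in electronic energy above the separated molecules at ωB97M-V/def2-TZVP//B3LYP-D3(BJ)/def2-SVP in the gas phase of the fluoro member lies 1.1 kcal/mol above that of the methyl member.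

How do the two look at the level used for the geometries? The fluoro member has a barrier for the fluoro member of 10.8 kcal/mol in electronic energy above the separated molecules at B3LYP-D3(BJ)/def2-SVP in the gas phase. The methyl member has a barrier for the methyl member of 9.8 kcal/mol in electronic energy above the separated molecules at B3LYP-D3(BJ)/def2-SVP in the gas phase.

Where does each reaction end? The reaction energy in electronic energy between the separate, relaxed molecules of the two sides at ωB97M-V/def2-TZVP//B3LYP-D3(BJ)/def2-SVP in the gas phase for the fluoro member, -47.2 kcal/mol, is higher than that for the methyl member, -48.5 kcal/mol.

Now open the transition states, and keep one convention in mind: the bond orders are of Wiberg's kind, in the IAO basis and the charges are IAO charges, at B3LYP-D3(BJ)/def2-SVP. Where on the path do they stand? The transition state is early in both members. Which of the two new bonds has come further? At the transition state of the fluoro member, C2-C4 is further along than C1-C7, and C2-C4 is further along than C1-C7 at the transition state of the methyl member. Set them side by side, and the two members are about the same in the share of its change in bond order that C2-C4 has made, the share of its change in bond order that C1-C7 has made, the charge on C2, the charge on C4 and the charge on C7, all at the transition state.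

What differs, then? Look at C1, the end carbon next to the group. The charge on C1 at the transition state of the methyl member, -0.27 e, is more positive than that at the transition state of the fluoro member, -0.31 e.

Does the charge on C1 go along with the barrier here?

In this pair the lower barrier in electronic energy above the separated molecules at ωB97M-V/def2-TZVP//B3LYP-D3(BJ)/def2-SVP in the gas phase goes with the less negative charge on C1 at the transition state.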